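`N#C[C:4]1=[CH:3]C[CH:8]=[CH:2]1.C[C:6]#[C:5]C#N>>C[C:6]1=[C:5](C#N)[C@H:3]2C[C@@H:8]1[CH:2]=[C:4]2C#N`

`C[C:4]1=[CH:3]C[CH:8]=[CH:2]1.C[C:6]#[C:5]C#N>>C[C:4]1=[CH:2][C@H:8]2C[C@@H:3]1[C:5](C#N)=[C:6]2C`

Each of the two reactions drawn here, read from left to right, is a Diels-Alder reaction with an alkyne as the dienophile.

One group separates the two drawings: on C4 of the five-membered ring, the cyano member carries a cyano group and the methyl member a methyl group. Everything else in the two reactions is drawn alike. Each diene is a cyclopentadiene with double bonds at C3-C4 and C2-C8, and a methylene carbon links C3 to C8. The partner in both is the same alkyne: C5 and C6 are its triple-bonded carbons, C5 bears a cyano group and C6 a methyl group. Two bonds form, C3-C5 and C8-C6, and no bond breaks. In the same step, C3-C4 and C2-C8 each drop to a single bond, C4-C2 rises to a double bond, and C5-C6 goes from a triple to a double bond. C4 takes no new bond to the alkyne. It stands next to C3, which gains the bond to C5, so the changed group sits one atom away from that new bond. Each product is a bicyclic diene: a six-membered carbon ring, C3, C5, C6, C8, C2 and C4, bridged across C3 and C8 by the methylene carbon. Its double bonds lie at C5-C6 and C4-C2, and the changed group stays on C4.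

A gap is called only where it is larger than 1.0 kcal/mol; a barrier means, for both members, the height above the separated molecules; each structure is the one optimised in the gas phase, with the solvent model added by a single-point calculation; the numbers compared are electronic energies at B3LYP-D3(BJ)/def2-SVP.

In the gas phase the barrier is 15.4 kcal/mol for the cyano member and 13.5 kcal/mol for the methyl member; between the two lies a gap of 1.9 kcal/mol, the methyl member being the lower.

In a conductor-like polarizable continuum model of toluene, the cyano member has a barrier of 15.2 kcal/mol and the methyl member one of 13.5 kcal/mol; the gap is 1.7 kcal/mol, and the lower barrier is the methyl member's.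

Set against the gas phase, the conductor-like model of toluene moves the cyano member's barrier by -0.2 kcal/mol and the methyl member's by 0.0 kcal/mol; the gap between the two, counted as the methyl member's barrier less the cyano member's, changes from -1.9 kcal/mol to -1.7 kcal/mol, by 0.2 kcal/mol.

Among 210 counted pairs that 233 reactions of the class form, barriers move by 0.3 kcal/mol in the median, gaps by 0.2 kcal/mol, each taken without its sign; in eight of ten pairs the gap moves by 0.5 kcal/mol at most; where the gap is called in the gas phase, in 135 pairs, the order holds in the conductor-like model of toluene in 126, turns in none and is too close to call in 9; this pair is among those counted.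

If a further pair of this class is in question, the gap in the gas phase carries over to the conductor-like model of toluene as it is, within 0.5 kcal/mol in eight cases of ten; against a gap's 0.2 kcal/mol, a barrier's own median move is 0.3 kcal/mol: more, but not twice as much; what is counted is what the change of medium does to a pair's gap, not the error of the continuum model.

This pair's gap moves by 0.2 kcal/mol, within the allowance of 0.5 kcal/mol; and the order stands: the lower barrier is the methyl member's in the gas phase and in the conductor-like model of toluene.

How often such an estimate holds was counted on some computed cases of the class; for further cases it may hold less often.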